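What could the forecaster see, and what not? It saw the two structures, the bonds that change, the level, the medium and what was asked. It saw no number of the calculation. The drawing is this: `Cc1cc(-c2ccc(Cl)cc2)c[n:4][c:9]1[N:2]=[N+:6]=[N-:7]>>Cc1cc(-c2ccc(Cl)cc2)c[n:4]2[c:9]1[n:2][n:6][n:7]2`.

As drawn, from left to right, this step is an azide-tetrazole ring closure.

What do the structures show? The reactant has a six-membered pyridine ring with N4 as its ring nitrogen. C9 is bonded to N4 and carries the azide chain, which runs through N2 and N6 to the terminal atom N7. The azide is drawn with a positive charge on N6 and a negative charge on N7. A methyl group stands on the ring carbon next to C9, and a chlorophenyl group stands on another ring carbon. C9 is bonded to both N4 and N2, so a new N4-N7 bond closes a ring through N2 and N6. The product as drawn has a five-membered ring of four nitrogens and one carbon, fused to the six-membered ring. As drawn, one bond forms and no bond breaks.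

How high should the climb be? The forecaster reasoned that the azide would have to bend in toward the ring nitrogen, and that this change of shape would be the main cost. The closure should be accessible, yet it should still have a barrier. It assumed that part of the cost would be a rotation of the azide into the form that faces the ring nitrogen. The forecaster thought that the chlorophenyl group would make the ring nitrogen a weaker nucleophile. The methyl group should partly offset that effect.

What should the transition state look like? The forecaster expected N4-N7 to be still long there, with a large part of the distance change left to go. The forecaster concluded that the transition state would be central.

Now the climb itself. Here the level is ωB97M-V/def2-TZVP//B3LYP-D3(BJ)/def2-SVP in the gas phase, energies are told in enthalpy and a barrier is measured from the reactant at its lowest located minimum, save where something else is named. The calculation gives an 18.5 kcal/mol barrier at ωB97M-V/def2-TZVP//B3LYP-D3(BJ)/def2-SVP in the gas phase, in enthalpy, above the reactant at its lowest located minimum. The blind forecast of 22.0 kcal/mol for the barrier in enthalpy above the reactant at its lowest located minimum at ωB97M-V/def2-TZVP//B3LYP-D3(BJ)/def2-SVP in the gas phase came out 3.5 kcal/mol too high.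

And the two ends of the step? Between them stands a reaction energy of -5.1 kcal/mol at ωB97M-V/def2-TZVP//B3LYP-D3(BJ)/def2-SVP in the gas phase, in enthalpy, between the reactant and the product, each at its lowest located minimum.

What does the saddle point look like in space? The optimised structure has a single imaginary frequency of 260i cm-1. The path ends with N4-N7 measuring 1.35 Å at the product end of the path. The saddle point itself has N4-N7 measuring 1.99 Å at the transition state. The forecast of 2.00 Å for N4-N7 came out 0.01 Å too long, which counts as a hit.

How far has the closure come at that point? By bond order is meant the Wiberg bond order in the IAO basis, by charge the IAO charge, at B3LYP-D3(BJ)/def2-SVP. The computed structure has N4-N7 with a bond order of 0.44 at the transition state, beside C9-N2 with a bond order of 1.18 and N6-N7 with a bond order of 2.09. N4-N7 has covered 36% of the way to its product bond order. Along the path the bonds change in one stage. Charges come next: the path runs from a charge of -0.31 e on N4 at the reactant end of the path to a charge of -0.18 e on N4 at the transition state. At the other end of the new bond it runs from a charge of -0.13 e on N7 at the reactant end of the path to a charge of -0.07 e on N7 at the transition state.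

On the place of the saddle point along the path, the blind forecast that the transition state would be central does not hold: the saddle point is early.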